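`c1cncc(-[c:9]2[cH:8][cH:5]c[c:7]([O:1][CH2:3][CH:4]=[CH2:10])[cH:2]2)c1`

Start with the neighbours. O1 stands on ring carbon C7 and carries an allyl group, whose three carbons run C3, C4, C10, with C3 on the oxygen and C10 as the methylene end. C2 lies between C7 and C9 in the all-carbon ring and bears a hydrogen, and C9 bears a second six-membered ring, one with a nitrogen in it. C8 and C5 are the ring carbons that run on from C9. The other ring neighbour of C7 carries a hydrogen as well, and the drawn product leaves that carbon with no new group.

The step as drawn is `c1cncc(-[c:9]2[cH:8][cH:5]c[c:7]([O:1][CH2:3][CH:4]=[CH2:10])[cH:2]2)c1>>C1=[CH:5][CH:8]=[C:9](c2cccnc2)[C@@H:2]([CH2:10][CH:4]=[CH2:3])[C:7]1=[O:1]`.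

Reading the two sides against each other, the allyl group has left the oxygen and stands on C2, joined through its other end: C2-C10 forms and O1-C3 breaks. This is the Claisen rearrangement of an allyl aryl ether, stopped with the hydrogen still on C2. In the allyl chain, C4-C10 drops to a single bond and C3-C4 rises to a double bond, so C3 is the new methylene end. O1 becomes a carbonyl oxygen: C7-O1 rises to a double bond and C2-C7 drops to a single bond.

The all-carbon six-membered ring stays a ring, but as drawn it now holds a carbonyl group. C2 is now a saturated carbon and a stereocentre, carrying hydrogen and the allyl group, and the ring as drawn is a cyclohexadienone. C9-C2 drops to a single bond, C5-C8 drops to a single bond, and C8-C9 rises to a double bond, so C9, with the nitrogen ring on it, ends up in a ring double bond beside C2. At the saddle point, six atoms, O1, C3, C4, C10, C2 and C7, form a chair-shaped ring, and C9-C2, C5-C8 and C8-C9 lie outside it.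

How high is the barrier to this step?

Energies are electronic, at B3LYP-D3(BJ)/def2-SVP; the barrier is counted from the minimum at the reactant end of the path; each number in a solvent rests on single points at the gas-phase geometries and is set against the gas phase; 0.5 kcal/mol or less counts as about the same. The calculation gives this step a barrier of 32.8 kcal/mol in the gas phase. Acetonitrile lowers the barrier by 1.6 kcal/mol in the conductor-like model and lowers it by 1.0 kcal/mol in SMD. Toluene lowers the barrier by 0.9 kcal/mol in the conductor-like model and lowers it by 0.4 kcal/mol in SMD: the second counts as about the same as in the gas phase. Of the two solvents in the conductor-like model, acetonitrile gives the lower barrier, by 0.7 kcal/mol. The charges are IAO charges. The labelled atoms are O1, the allyl carbons C3, C4 and C10, and the ring carbons C2, C5, C7, C8 and C9, and at them C2-C10 forms, O1-C3 breaks, C7-O1, C3-C4 and C8-C9 rise to double bonds, and C2-C7, C4-C10, C9-C2 and C5-C8 drop to single bonds. At the transition state the labelled atoms bear 0.20 e more charge, signs aside, than at the reactant end of the path. Of every 100 steps computed alike whose labelled atoms bear over 0.10 e more charge, signs aside, at the transition state, acetonitrile in the conductor-like model lowers the barrier in 64, leaves it about the same in 20 and raises it in 16: this step is one of the 64 with the lower barrier; in SMD acetonitrile lowers this step's barrier.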